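Study note, one step to come back to: `CO[C:9]1=[CH:7][C:6](=O)[C@H:3]1Cl>>CO/[C:9]([CH:7]=[C:6]=O)=[CH:3]\Cl`. Start with what sits where. C9 bears a methoxy group through its oxygen and has no hydrogen. C3, right next to it, bears a chlorine and one hydrogen, and it carries the stereo mark in the drawing. C6 is the carbonyl carbon, with its oxygen doubly bonded and no hydrogen on it. C7 bears one hydrogen and nothing beyond that except its two ring neighbours. So the methoxy group and the chlorine stand on adjacent carbons, and the carbonyl group has C3 on one side and C7 on the other.

The ring of the reactant holds four carbons and one carbon-carbon double bond. Walking round it: C9 goes to C7 by the double bond, C7 to C6, C6 to C3, and C3 back to C9. The product has no ring at all, just an open chain. The step drawn here, read from left to right, is an electrocyclic ring opening of a cyclobutenone to a vinylketene.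

Now the bookkeeping, bond by bond. C6-C3 breaks: this is the single bond between the carbonyl carbon and the carbon bearing the chlorine. No bond forms between atoms that were unconnected in the reactant. The other three changes sit in bonds that are there on both sides of the arrow. C6-C7 rises to a double bond. C9-C3 rises to a double bond. C7-C9 drops to a single bond.

Reading the product from the drawing: the chain runs C3, C9, C7, C6, and ends in the oxygen. C6 has just two neighbours now, C7 and the oxygen, with a double bond to each, and that is the ketene end. C3 is an alkene carbon, still bearing its chlorine and its hydrogen, and the stereo mark is gone from it. C9 still bears the methoxy group and now links the alkene to C7 by a single bond. C7 still bears its hydrogen. Neither substituent changes carbon. Reactant and product are isomers, and neither carries a formal charge.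

A bond's progress is the share made of its change in Wiberg bond order from end to end of the path; the energies, electronic, in the gas phase, at B3LYP-D3(BJ)/def2-SVP, count from the minimum at the reactant end of the path. This step's barrier is 22.1 kcal/mol and its reaction energy +6.4 kcal/mol. At the saddle point C6-C3 measures 2.16 Å (bond order 0.37). At the saddle point the breaking bond has come 61% of its way; its class, 632 steps computed alike, has a median of 59%, with eight of ten from 56% to 63%: this step lies inside that span. Up to a reaction energy of -1.5 kcal/mol, their median, these steps make up the half with the lower reaction energies, with saddle points at a median of 58%; the other half at 60%: in this class the bonds have come less far at the saddle points of the steps with the lower reaction energies; this step is of the half with the higher reaction energies. Three classes, computed alike and ordered by their median reaction energies, each with that median and, behind it, the median of how far the bonds have come at its saddle points: a retro-Diels-Alder loss of dinitrogen from a 3,6-dihydropyridazine to a diene, 274 steps: -31.5 kcal/mol, 38%; a Claisen-type [3,3]-sigmatropic rearrangement of an allyl vinyl or allyl aryl ether, sulfide or amine, 2,117 steps: -16.3 kcal/mol, 44%; this step's class, 632 steps: -1.5 kcal/mol, 59%. Within 4 points of the median of this step's class: there lie eight of ten or more of its steps, and so much a next step of the class has to allow for; less far the lower that next step's reaction energy.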